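`O=[c:1]1[o:4][c:3](C2CC2)[n:9][s:6]1`

C3-O4 and S6-C1 are the bonds at issue in the reaction `O=[c:1]1[o:4][c:3](C2CC2)[n:9][s:6]1>>O=[C:1]=[O:4].C1CC1[C:3]#[N+:9][S-:6]`.

As drawn, from left to right, this step is a loss of carbon dioxide from a 1,3,4-oxathiazol-2-one to a nitrile sulfide.

What is the molecule on the left? The reactant `O=[c:1]1[o:4][c:3](C2CC2)[n:9][s:6]1` is a five-membered ring of C1, O4, C3, N9 and S6. C1 carries a carbonyl oxygen outside the ring and is bonded to O4 and S6. C3 carries a cyclopropyl group and is bonded to O4 and N9, and N9 is bonded to S6.

What stands on the right? There are two separate molecules. In carbon dioxide, `O=[C:1]=[O:4]`, C1 stands between O4 and the carbonyl oxygen. The nitrile sulfide `[S-:6][N+:9]#[C:3]C1CC1` is a chain of C3, N9 and S6, with the cyclopropyl group on C3, a formal positive charge on N9 and a formal negative charge on S6.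

Which bonds are gone, and which are new? C3-O4 and S6-C1 break. No new pair of atoms is joined on the product side. C1-O4 rises to a double bond, and C3-N9 is drawn as a triple bond.

Each reaction energy is taken between the separate, relaxed molecules of the two sides; electronic energies in the gas phase are used throughout; only the level of the energy changes: the geometries are those of B3LYP-D3(BJ)/def2-SVP.

This step's reaction energy reads 16.2 kcal/mol at B3LYP-D3(BJ)/def2-SVP and 22.5 kcal/mol at ωB97M-V/def2-TZVP; the shift is +6.3 kcal/mol.

In this class, with 261 steps counted, the same change of level shifts the reaction energy by +7.5 kcal/mol in the median, by +6.1 kcal/mol to +9.0 kcal/mol in eight of ten; this step is among those counted and lies inside that span.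

With a further step of this class in hand, add 7.5 kcal/mol to the value at B3LYP-D3(BJ)/def2-SVP, and the result estimates its reaction energy at ωB97M-V/def2-TZVP, allowing 1.5 kcal/mol, as far as that span reaches from the median; that margin is on the change of level alone.

For this step the rule yields 16.2 kcal/mol plus 7.5 kcal/mol, that is 23.7 kcal/mol, where ωB97M-V/def2-TZVP gives 22.5 kcal/mol; the difference, 1.2 kcal/mol, is inside the margin.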